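The ring in which the bonds change has six atoms at the saddle point, and it comes from this reaction: `[NH:2]=[CH2:4].C/[C:7](N)=[CH:9]/[CH3:5]>>C[C:7](N)([CH2:4][NH2:2])[CH:9]=[CH2:5]`. In this step a carbon-carbon bond forms, a hydrogen-nitrogen bond forms, a carbon-hydrogen bond breaks, a carbon-carbon single bond becomes a double bond, a carbon-carbon double bond becomes a single bond and a carbon-nitrogen double bond becomes a single bond; the steps of its class, steps that start from two molecules, taken from a public data set and computed anew, all share this pattern of bonds between the same elements. Membership goes by the changing bonds and by which of them share an atom, not by what else the molecules bear; the largest member has 10 non-hydrogen atoms.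

One partner is the imine `[CH2:4]=[NH:2]`: N2 carries one hydrogen, and C4 is a methylene end joined to N2 by the double bond. The other partner is the enamine `[CH3:5]/[CH:9]=[C:7](/C)N`. In its C7-C9 double bond, C7 bears a methyl group and an amino group, while C9 bears one hydrogen and the methyl carbon C5, and H5 is one of the three hydrogens on C5. The two molecules are linked through C4 and C7, where the C7-C4 bond forms. The C5-H5 bond breaks and the N2-H5 bond forms, so H5 ends up on the imine nitrogen. C7-C9 drops to a single bond, C5-C9 rises to a double bond, and C4-N2 drops to a single bond. The product `[CH2:5]=[CH:9][C:7](C)(N)[CH2:4][NH2:2]` has two new bonds, C7-C4 and N2-H5. C7 is now a quaternary carbon bearing the methyl group, the amino group, the C4 methylene and a vinyl group made of C9 and C5. C4 carries N2 as a primary amino group, and C5 is a terminal methylene.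

Both barriers count from the separated molecules, at B3LYP-D3(BJ)/def2-SVP, with geometries and harmonic frequencies of that level, as ideal gases at 298.15 K and 1 atm each; in this class two molecules meet at the saddle point. To reach a free energy of activation the electronic barrier is corrected for zero-point energy, for thermal enthalpy and, through minus the temperature times its change, for entropy. In free energy the barrier of this step reads 37.7 kcal/mol, in electronic energy 25.4 kcal/mol: they differ by the correction, +12.3 kcal/mol. +13.8 kcal/mol is the entropy term by itself: where two molecules moved and turned freely, one unit does so at the saddle point, and the rest has become vibration. In the 34 steps counted for this class the median correction is +11.7 kcal/mol, four in five from +10.7 kcal/mol to +12.2 kcal/mol; this step's correction lies over that range. On a further step of the class add 11.7 kcal/mol to the electronic barrier and keep a margin of 1.0 kcal/mol: that held in at least four of five counted steps. Here: 25.4 kcal/mol plus 11.7 kcal/mol makes 37.1 kcal/mol, against 37.7 kcal/mol computed: 0.6 kcal/mol apart, inside the margin; the margin is the longer of that range's two sides from the median, so a step beyond the end nearer the median can still lie inside it. On the same geometries the more reliable ωB97M-V/def2-TZVP gives this step an electronic barrier of 35.2 kcal/mol.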